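Begin with what the forecaster could see and what it could not. It had the structures, the bonds that change, the level, the medium and the question, and it had no number from the calculation. You get the same view: `CO[B:1](OC)[CH2:8][C:2]#[C:9]C(C)C.[CH2:5]=[O:4]>>CO[B:1](OC)[O:4][CH2:5][C:9](C(C)C)=[C:2]=[CH2:8]`.

As drawn, from left to right, this step is a propargylboration of an aldehyde, in which the far end of the triple bond takes the carbonyl carbon over a ring of six. Partner A is `CO[B:1]([CH2:8][C:2]#[C:9]C(C)C)OC`, which bears B1, C2, C8 and C9, and partner B is `[CH2:5]=[O:4]`, which bears O4 and C5.

Read the drawing with me. B1 carries two methoxy groups and the methylene carbon C8. C8 is joined to C2, and C2 is triple-bonded to C9, which bears the isopropyl group. In the small partner, C5 is double-bonded to O4. Two bonds form, C9-C5 and B1-O4, and one breaks, C8-B1. On the product side, C2 is double-bonded to both C8 and C9, and O4-C5 drops to a single bond.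

What would you reason from this alone? The forecaster reasoned that the two methoxy groups would donate into the empty orbital of boron and dampen its Lewis acidity. That should make the coordination of O4 less favourable and push the barrier up. The forecaster thought that carbon-carbon bond formation at C5 would be easy with so small and electrophilic an aldehyde. The forecaster judged that trading a weak carbon-boron bond for a strong boron-oxygen bond would pay for making the allene. From those terms the forecaster inferred a figure for the barrier.

And the shape of the saddle point? The forecaster expected B1-O4 to be clearly engaged but short of a full bond. The forecaster thought that C8-B1 would be stretched only a little, since it should lengthen only once electron density had flowed from it into the new allene. The forecaster concluded that one bond advanced and another hardly stretched would describe a transition state central on the path from complex to product.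

Now turn to the calculation. How high is the climb? Here is the convention: energies are given in enthalpy at ωB97M-V/def2-TZVP//B3LYP-D3(BJ)/def2-SVP in the gas phase, unless something else is named, and a barrier is counted from the complex of the two partners. On the geometries optimised at B3LYP-D3(BJ)/def2-SVP, the saddle point's and those of the minima on both sides, the barrier in enthalpy above the complex of the two partners in the gas phase comes to 6.8 kcal/mol at B3LYP-D3(BJ)/def2-SVP, 9.0 kcal/mol at B3LYP-D3(BJ)/def2-TZVP, 4.8 kcal/mol at PBE0-D3(BJ)/def2-TZVP, 11.2 kcal/mol at ωB97X-D/def2-TZVP and 9.2 kcal/mol at ωB97M-V/def2-TZVP. The blind forecast of 19.0 kcal/mol for the barrier in enthalpy above the complex of the two partners at ωB97M-V/def2-TZVP//B3LYP-D3(BJ)/def2-SVP in the gas phase was 9.8 kcal/mol too high. The step as a whole comes with a reaction energy in enthalpy between the minima at the two ends of the path at ωB97M-V/def2-TZVP//B3LYP-D3(BJ)/def2-SVP in the gas phase that comes to -39.6 kcal/mol.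

Next, look at the ring of six atoms at the saddle point, beginning with the bond that breaks. The carbon-boron bond stands at C8-B1 at 1.60 Å at the reactant end of the path, and the saddle point brings C8-B1 at 1.72 Å at the transition state. The forecast of 1.75 Å for C8-B1 was 0.03 Å too long, which counts as a hit.

Move across to oxygen. The new bond ends at B1-O4 at 1.37 Å at the product end of the path, and the optimised saddle point has B1-O4 at 1.61 Å at the transition state. The forecast of 1.65 Å for B1-O4 was 0.04 Å too long, which counts as a hit.

What about the carbon-carbon contact? You find C9-C5 at 2.30 Å, against C9-C5 at 1.52 Å at the product end of the path.

Which orbital pair lies closer? The gap from the HOMO of partner A to the LUMO of partner B at B3LYP-D3(BJ)/def2-SVP, 5.1 eV, is smaller than the gap from the HOMO of partner B to the LUMO of partner A at B3LYP-D3(BJ)/def2-SVP, 8.6 eV. Before any charge or bond order, you need the definitions: bond orders are Wiberg bond orders in the IAO basis and charges are IAO charges, at B3LYP-D3(BJ)/def2-SVP. Where has the charge gone? Partner A has taken up 0.08 e of charge at the transition state, and partner B has given up 0.08 e of charge at the transition state.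

What moves along the reaction coordinate? The saddle point has a single imaginary frequency of 173i cm-1, and C9-C5 makes up 79% of the stretching of the three forming and breaking bonds in the imaginary mode.

How far has each bond come? C9-C5 stands at 24% of its change in bond order at the transition state, and B1-O4 stands at 55% of its change in bond order. For the bond being broken, C8-B1 stands at 22% of its change in bond order. On average the three forming and breaking bonds stand at 34% of their change in bond order. Where on the path does that leave the saddle point? The blind forecast that the transition state would be central does not hold: the saddle point is early.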